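Groups at the reacting atoms, read off the drawn step: `O=[C:7]1[CH2:5][C@H:8](OC(F)(F)F)[CH2:9]1>>O=[C:7]=[CH2:5].FC(F)(F)O[CH:8]=[CH2:9]`. C7 is the carbonyl carbon, and its oxygen stays on it through the whole step. C5 and C9 are plain methylene carbons, each with two hydrogens and no other group. C8 bears one hydrogen and the trifluoromethoxy group, attached through its oxygen, with the three fluorines on the carbon beyond that oxygen. Apart from the carbonyl oxygen, that ether oxygen is the one heteroatom bonded directly to a reacting carbon. Going round the ring: C7 to C5, C5 to C8, C8 to C9, C9 back to C7, so the drawn ring has four members, all of them carbon. C8 is bonded to both methylene carbons and has no bond to C7, and the same goes for C7 the other way round.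

The step drawn here, read from left to right, is a [2+2] cycloreversion of a cyclobutanone to a ketene and an alkene.

Now the bookkeeping for this step. Two bonds break: C5-C8 breaks and C9-C7 breaks. They are opposite edges of the ring and share no atom. C5-C8 joins a methylene carbon to the carbon with the trifluoromethoxy group, and C9-C7 joins a methylene carbon to the carbonyl carbon, so the two breaking bonds carry different groups at their ends. The other two ring edges stay in place: C5-C7 rises to a double bond, and C8-C9 rises to a double bond. The fragment holding C7 and C5 is the ketene `[CH2:5]=[C:7]=O`, with the oxygen still on C7 and C5 as its methylene end. The fragment holding C8 and C9 is the alkene `[CH2:9]=[CH:8]OC(F)(F)F`, where C8 keeps its hydrogen and the trifluoromethoxy group and C9 is the methylene end. Every hydrogen stays on its carbon, and the trifluoromethoxy group stays on C8. That is the whole change in connectivity: one ring goes in, two open-chain molecules come out.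

How far a bond has come means the share that it has made of its change in Wiberg bond order between the path's two ends; energies are electronic, at B3LYP-D3(BJ)/def2-SVP, in the gas phase, counted from the minimum at the reactant end of the path.

This step's barrier is 50.6 kcal/mol and its reaction energy +23.5 kcal/mol.

The saddle point in numbers: C5-C8 2.59 Å (bond order 0.28) and C9-C7 1.73 Å (bond order 0.64).

There the two breaking bonds have come 52% of their way on the mean; in its class, 32 steps computed alike, the median is 52% and eight of ten lie between 49% and 56%: this step lies inside that span.

Cut in two at their median reaction energy, +22.7 kcal/mol, these steps part so: the less uphill half has its saddle points at a median of 51%, the other half at 52%: in this class the two halves do not part clearly; this step is of the more uphill half.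

Beside two other classes computed alike, from the most downhill on, each with its median reaction energy and the median of how far the bonds have come at its saddle points: 67 steps of the kind a diimide reduction of an alkyne: -89.5 kcal/mol, 15%; 37 steps of the kind a transfer of two hydrogens from formic acid to an imine, drawn as one step: -17.3 kcal/mol, 50%; this step's own class, 32 steps: +22.7 kcal/mol, 52%.

Of every 100 steps of this step's class 97 have the bond in C5-C8's place further along at the saddle point, 0 the one in C9-C7's place, and in 3 the two are level or no call can be made; in this step C5-C8 is the further along.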